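`C[c:5]1c(=O)o[cH:8][cH:3][cH:1]1.CS[C:6]#[CH:2]>>CS[C:6]1=[CH:2][C@@:5]2(C)C(=O)O[C@@H:8]1[CH:3]=[CH:1]2`

`C[c:5]1c(=O)o[cH:8][cH:3][cH:1]1.FC(F)(F)[C:6]#[CH:2]>>C[C@:5]12C(=O)O[C@H:8]([CH:3]=[CH:1]1)[C:6](C(F)(F)F)=[CH:2]2`

As drawn, from left to right, either reaction is a Diels-Alder reaction of a 2-pyrone with an alkyne.

Both reactions start from the same pyrone, and in both the same atoms react. The pyrone is a six-membered ring of five carbons and one oxygen, with a carbonyl in the ring. C5 is the ring carbon beside the carbonyl and bears a methyl group; C8 is the ring carbon bonded to the ring oxygen and bears a hydrogen; C3 and C1 link C8 back to C5. The partner is a terminal alkyne, with C2 as the end carbon carrying its hydrogen and C6 as the inner carbon. Two bonds form, C5-C2 and C8-C6, and no bond breaks as drawn. C5-C1 and C3-C8 drop to single bonds, C1-C3 rises to a double bond, and C2-C6 goes from triple to double. The one change is the group on C6: methylthio, bonded through sulfur, in the methylthio member, and trifluoromethyl in the trifluoromethyl member. That group stands directly on C6, an atom that gains a bond. Each product is a bridged bicyclic lactone with bridgeheads C5 and C8: the ring carbonyl and oxygen make one bridge, C1 and C3 a second, C2 and C6 the third.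

The numbers compared are electronic energies in the gas phase; the zero of both barriers is the separated molecules; the geometries come from B3LYP-D3(BJ)/def2-SVP for both levels; a gap is called only where it is larger than 1.0 kcal/mol.

The methylthio member comes to a barrier of 25.9 kcal/mol at B3LYP/def2-SVP, the trifluoromethyl member to one of 23.4 kcal/mol; the trifluoromethyl member's is the lower by 2.5 kcal/mol.

For the methylthio member the barrier at B3LYP-D3(BJ)/def2-SVP is 16.3 kcal/mol, for the trifluoromethyl member it is 14.4 kcal/mol, a gap of 1.9 kcal/mol with the trifluoromethyl member as the lower.

Set against B3LYP/def2-SVP, B3LYP-D3(BJ)/def2-SVP moves the methylthio member's barrier by -9.6 kcal/mol and the trifluoromethyl member's by -9.0 kcal/mol; the trifluoromethyl member's barrier less the methylthio member's makes a gap of -2.5 kcal/mol before the change and of -1.9 kcal/mol after, a move of 0.6 kcal/mol.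

Over 533 counted pairs, made of 315 reactions of this class, a single barrier moves by a median of 9.3 kcal/mol, the gap of a pair by a median of 0.9 kcal/mol, signs left aside; eight of ten gaps stay within 2.0 kcal/mol; counted over the 329 pairs whose gap is called at B3LYP/def2-SVP: the same order at B3LYP-D3(BJ)/def2-SVP in 238, the other order in 6, too close to call in 85; the count takes in this pair too.

For a further pair of this class, take the gap at B3LYP/def2-SVP as the estimate of the gap at B3LYP-D3(BJ)/def2-SVP, usually to within 2.0 kcal/mol; a barrier by itself moves by 9.3 kcal/mol in the median, at least twice as far as a gap (0.9 kcal/mol); what is counted is what the change of level does to a pair's gap, not the error of either level.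

This pair's own move of the gap, 0.6 kcal/mol, lies within the 2.0 kcal/mol that covers eight cases of ten; the pair's order holds: the trifluoromethyl member has the lower barrier at B3LYP/def2-SVP and at B3LYP-D3(BJ)/def2-SVP.

How often such an estimate holds was counted on some computed cases of the class; for further cases it may hold less often.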